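Look at the two rings as drawn before you think about any energy. The methyl member is `C[CH:9]1[NH:8][C:3](=O)[CH2:2]1` and the amino member is `N[CH:9]1[NH:8][C:3](=O)[CH2:2]1`. Each is a ring of four atoms: C9, N8, C3 and C2. C3 bears the carbonyl oxygen, N8 bears a hydrogen, C2 is a methylene. The group that varies stands on C9, an atom of the ring itself.

What has to happen? C9-C2 breaks and N8-C3 breaks, and the ring falls apart into an imine and a ketene: `C[CH:9]1[NH:8][C:3](=O)[CH2:2]1>>[H]/[N:8]=[CH:9]/C.O=[C:3]=[CH2:2]` for the methyl member. The varied group thus sits directly on an atom that gives up a bond.

A forecaster who saw only the structures expected the two bonds to break unevenly. It reasoned that the ring nitrogen could push its lone pair toward C9 while C2 took up negative character next to the carbonyl. The forecaster argued that C9 would then become partly cationic. The amino lone pair was expected to spread that positive charge, and the methyl group was thought to help only weakly. The forecaster also expected the amino product to be stabilised, which should pull the transition state down as well. It concluded that the amino ring should open over the clearly lower barrier.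

Now you need energies, and a convention comes with them: what follows is electronic energy at ωB97M-V/def2-TZVP on geometries from B3LYP-D3(BJ)/def2-SVP in the gas phase wherever nothing else is named, with each barrier counted from the minimum at the reactant end of the path. On the direction: the blind forecast that the amino member would have the lower barrier holds: the barrier in electronic energy above the minimum at the reactant end of the path at ωB97M-V/def2-TZVP//B3LYP-D3(BJ)/def2-SVP in the gas phase for the amino member, 50.1 kcal/mol, is lower than that for the methyl member, 69.1 kcal/mol. The calculation gives the difference plainly: the barrier in electronic energy above the minimum at the reactant end of the path at ωB97M-V/def2-TZVP//B3LYP-D3(BJ)/def2-SVP in the gas phase of the amino member lies 19.0 kcal/mol below that of the methyl member. On the size of the gap: the blind forecast of 6.0 kcal/mol for the gap by which the amino member would lie below the other, both barriers taken in electronic energy above the minimum at the reactant end of the path at ωB97M-V/def2-TZVP//B3LYP-D3(BJ)/def2-SVP in the gas phase, came out 13.0 kcal/mol too small.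

Where do the two steps end? In the calculation, the reaction energy in electronic energy between the minima at the two ends of the path at ωB97M-V/def2-TZVP//B3LYP-D3(BJ)/def2-SVP in the gas phase for the methyl member, 31.4 kcal/mol, is higher than that for the amino member, 20.4 kcal/mol. As for the position on the path, the transition state is late in both members.

Next you look inside each transition state, and a word on the measures comes with that: bond orders are Wiberg bond orders in the IAO basis and charges are IAO charges, at B3LYP-D3(BJ)/def2-SVP. The group stands on C9. The bond to ask about is C9-C2, and the calculation finds that the share of its change in bond order that C9-C2 has made at the transition state of the methyl member, 70%, is smaller than that at the transition state of the amino member, 79%. Then N8-C3: the share of its change in bond order that N8-C3 has made at the transition state of the amino member, 43%, is smaller than that at the transition state of the methyl member, 51%. Within each member, at the transition state of the methyl member, N8-C3 is less advanced than C9-C2, and at the transition state of the amino member, C9-C2 is further along than N8-C3.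

How is the charge spread over the reacting atoms? At the carbon that bears the varied group, the charge on C9 at the transition state of the methyl member, 0.13 e, is more negative than that at the transition state of the amino member, 0.20 e. At the ring nitrogen, the charge on N8 at the transition state of the amino member, -0.46 e, is more negative than that at the transition state of the methyl member, -0.43 e. At the methylene carbon, the charge on C2 at the transition state of the methyl member, -0.46 e, is more positive than that at the transition state of the amino member, -0.51 e.

Which charge on C2 goes with the lower barrier in this pair?

In this pair the lower barrier in electronic energy above the minimum at the reactant end of the path at ωB97M-V/def2-TZVP//B3LYP-D3(BJ)/def2-SVP in the gas phase goes with the more negative charge on C2 at the transition state.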